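What sits on the reacting atoms? The diene `Cl[C:3]1=[CH:1]C[CH:2]=[CH:6]1` is a five-membered ring whose diene ends are C1 and C2, joined through a methylene group. Its chlorine stands on C3, the inner carbon next to C1. In the enone `[CH2:8]=[CH:4]C(=O)C(F)(F)F`, C4 bears the carbonyl group, which carries the trifluoromethyl group, and C8 is the free methylene end.

Which bonds must change? C1-C4 forms and C2-C8 forms. C3-C6 rises to a double bond, while C1-C3, C6-C2 and C4-C8 each drop to a single bond. The reacting atoms make a ring of six atoms at the saddle point, in the exo shape with the enone s-cis.

How high should the climb be? The forecaster reasoned that a diene locked in a ring pays nothing to reach the reactive arrangement. It reasoned that the carbonyl and the fluorines should make the alkene a strong reaction partner, and that the chlorine should matter hardly at all. The forecaster expected the exo approach to cost a trifle. For the reaction energy, the forecaster argued that trading two pi bonds for two sigma bonds should release a great deal of energy.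

A convention comes before any number: unless something else is named, an energy here is an electronic energy at ωB97M-V/def2-TZVP on geometries from B3LYP-D3(BJ)/def2-SVP in the gas phase, and a barrier is counted from the separated molecules. For the saddle point the calculation gives a 9.8 kcal/mol barrier in electronic energy above the separated molecules at ωB97M-V/def2-TZVP//B3LYP-D3(BJ)/def2-SVP in the gas phase. The blind forecast of 11.5 kcal/mol for the barrier in electronic energy above the separated molecules at ωB97M-V/def2-TZVP//B3LYP-D3(BJ)/def2-SVP in the gas phase was 1.7 kcal/mol too high, which counts as a hit. On the far side of the step, the blind forecast of -37.0 kcal/mol for the reaction energy in electronic energy between the separate, relaxed molecules of the two sides at ωB97M-V/def2-TZVP//B3LYP-D3(BJ)/def2-SVP in the gas phase was 5.3 kcal/mol too low.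

What does the kind of energy do to this number? Zero-point energy is the vibrational energy that a molecule keeps even in its lowest state. With it the same saddle point has an 11.9 kcal/mol barrier in electronic energy with zero-point energy above the separated molecules at ωB97M-V/def2-TZVP//B3LYP-D3(BJ)/def2-SVP in the gas phase. Next comes an 11.1 kcal/mol barrier in enthalpy above the separated molecules at ωB97M-V/def2-TZVP//B3LYP-D3(BJ)/def2-SVP in the gas phase. The harmonic treatment yields a 25.1 kcal/mol barrier in free energy (harmonic, 1 atm) above the separated molecules at ωB97M-V/def2-TZVP//B3LYP-D3(BJ)/def2-SVP in the gas phase. The other handling of the low modes leads to a 25.9 kcal/mol barrier in free energy (low modes after Grimme, 1 atm) above the separated molecules at ωB97M-V/def2-TZVP//B3LYP-D3(BJ)/def2-SVP in the gas phase. At the other standard state stands a 24.0 kcal/mol barrier in free energy (low modes after Grimme, 1 M) above the separated molecules at ωB97M-V/def2-TZVP//B3LYP-D3(BJ)/def2-SVP in the gas phase.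

What do other levels give on the same geometries? Side by side, the barrier in electronic energy above the separated molecules in the gas phase, always with the saddle point and the minima on both sides as optimised at B3LYP-D3(BJ)/def2-SVP, comes to 2.8 kcal/mol at B3LYP-D3(BJ)/def2-SVP, 2.5 kcal/mol at B3LYP-D3(BJ)/6-31G(d), 3.7 kcal/mol at PBE0-D3(BJ)/def2-TZVP, 9.3 kcal/mol at ωB97X-D/6-311+G(d,p) and 9.8 kcal/mol at ωB97M-V/def2-TZVP. Against the geometry's own level, going from B3LYP-D3(BJ)/def2-SVP to ωB97X-D/6-311+G(d,p)//B3LYP-D3(BJ)/def2-SVP, in electronic energy in the gas phase, raises the barrier, counted from the separated molecules, by 6.5 kcal/mol.

What of a surrounding medium? For the one solvent, going from the gas phase to the SMD (solvation model based on density) continuum model of acetonitrile at B3LYP-D3(BJ)/def2-SVP, in electronic energy, moves the barrier, counted from the separated molecules, by 0.5 kcal/mol, which counts as about the same. For the other, going from the gas phase to the SMD (solvation model based on density) continuum model of toluene at B3LYP-D3(BJ)/def2-SVP, in electronic energy, moves the barrier, counted from the separated molecules, by 0.9 kcal/mol, which counts as about the same.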